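`C[S:2]C.CCC[C@@H:7](C)[F:3]`

Study notes, sulfide plus secondary fluoride. Start with what the drawing gives. S2 sits between two methyl groups and carries no charge. C7 is a stereogenic carbon bearing a hydrogen, a methyl group, a propyl chain and F3. The whole step as drawn: `C[S:2]C.CCC[C@@H:7](C)[F:3]>>CCC[C@H:7](C)[S+:2](C)C.[F-:3]`. The step drawn here, read from left to right, is a bimolecular alkylation of a sulfide by an alkyl halide to a sulfonium salt. On the right, S2 carries three carbons and a formal positive charge, and F3 stands alone as an anion. The two bonds to track: S2-C7 forms, C7-F3 breaks.

From the structures alone, the forecaster reasoned that fluoride should leave reluctantly. It also reasoned that the sulfide should be only a moderately strong nucleophile. The forecaster expected the methyl and propyl groups on C7 to add to the cost of the attack. The forecaster judged that a reluctant leaving group and products lying above the reactants should give a late transition state. The forecaster pictured the sulfur lone pair pushing into the antibonding orbital of C7-F3 while that bond loosened. It concluded that the two bonds would change simultaneously. It expected a single continuous stage with one transition state.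

Now follow the path from the reactant end. What follows is electronic energy at B3LYP-D3(BJ)/ma-def2-SVP (with p functions on hydrogen) in a conductor-like polarizable continuum model of acetonitrile wherever nothing else is named, with each barrier counted from the complex of the two partners; the geometries were optimised in that medium too. By bond order is meant the Wiberg bond order in the IAO basis.

Look at S2 and C7 on the climb: at 2% of the stretch of the path in which the bonds change the electronic energy at B3LYP-D3(BJ)/ma-def2-SVP (with p functions on hydrogen) in a conductor-like polarizable continuum model of acetonitrile is 10.7 kcal/mol above the complex of the two partners, with S2-C7 at 2.98 Å (bond order 0.03), C7-F3 at 1.55 Å (0.73). Then S2-C7 and C7-F3 once more: at 50% of that stretch the energy is 31.2 kcal/mol, with S2-C7 at 2.55 Å (bond order 0.34), C7-F3 at 2.14 Å (0.25). The point at 50% of that stretch is not the path's end: its energy stands 20.0 kcal/mol above the minimum at the product end of the path. The calculation has a reaction energy in electronic energy between the minima at the two ends of the path at B3LYP-D3(BJ)/ma-def2-SVP (with p functions on hydrogen) in a conductor-like polarizable continuum model of acetonitrile that comes to 11.2 kcal/mol.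

Where does the transition state lie? The transition state comes at 54% of the stretch of the path in which the bonds change. The blind forecast that the transition state would be late does not hold: judged by how far the bond changes have come at the transition state, 59% on average (under 40% early, over 60% late), the transition state is central; the per cent of the stretch says where it lies on the way, which is another measure.

How high is the climb? One figure for it is a barrier of 40.5 kcal/mol in electronic energy above the complex of the two partners at ωB97M-V/def2-TZVP//B3LYP-D3(BJ)/ma-def2-SVP (with p functions on hydrogen) in a conductor-like polarizable continuum model of acetonitrile. The path's own figure is a barrier of 31.4 kcal/mol in electronic energy above the complex of the two partners at B3LYP-D3(BJ)/ma-def2-SVP (with p functions on hydrogen) in a conductor-like polarizable continuum model of acetonitrile. The blind forecast of 35.0 kcal/mol for the barrier in electronic energy above the complex of the two partners at B3LYP-D3(BJ)/ma-def2-SVP (with p functions on hydrogen) in a conductor-like polarizable continuum model of acetonitrile came out 3.6 kcal/mol too high.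

Do the two bonds change together or one after the other? C7-F3 reaches half of its change at 34% of the stretch of the path in which the bonds change, and S2-C7 reaches half of its change at 60% of that stretch. At the transition state, C7-F3 is further along than S2-C7. The blind forecast that the two bonds would change together along the path does not hold: along the path C7-F3 changes before S2-C7.

Last note, on the shape of the path: the forecast that the path would run in one stage holds: the path has a single stage.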